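`CC(=O)OC[CH2:6][S:2][S@@:7](C)=[O:5]`

Groups at the reacting atoms: C6 is a methylene carbon carrying H6 and a second hydrogen, joined on one side to a further methylene that holds the ester oxygen of an acetate and on the other to S2, while S7 carries a methyl group and O5 and is drawn with defined stereochemistry: `CC(=O)OC[CH2:6][S:2][S@@:7](C)=[O:5]>>CC(=O)OC[CH:6]=[S:2].C[S:7][OH:5]`. The step drawn here, read from left to right, is a syn elimination of a thiosulfinate over five centres, giving a thiocarbonyl compound and a sulfenic acid. The reactant `CC(=O)OC[CH2:6][S:2][S@@:7](C)=[O:5]` is a chain running from the ester group through two methylene carbons to S2 and on to the sulfinyl sulfur S7. H6 passes from C6 to O5: H6-C6 breaks and H6-O5 forms. S2-S7 breaks, and the reactant splits into two molecules. C6-S2 rises to a double bond, and S7-O5 drops to a single bond. C6 ends with one hydrogen in the thiocarbonyl compound `CC(=O)OC[CH:6]=[S:2]`. S7 ends bonded to its methyl group and to O5, and O5 bears the former H6, in the sulfenic acid `C[S:7][OH:5]`. At the saddle point the reacting atoms H6, C6, S2, S7 and O5 form a ring of five atoms. The barriers told here are electronic energies, all at B3LYP-D3(BJ)/def2-SVP; each barrier stands above the reactant at its lowest located minimum; every structure stays as optimised in the gas phase; a solvent model changes the energy alone. In the gas phase this step's barrier is 17.3 kcal/mol; in a conductor-like polarizable continuum model of acetonitrile it is 18.6 kcal/mol: the change of medium shifts the barrier by +1.3 kcal/mol. Across the 89 steps counted in this class, the barrier shifts by a median of +0.9 kcal/mol, in eight of ten steps by +0.1 kcal/mol to +1.5 kcal/mol; this step belongs to those counted and lies within that span. With a further step of the class in view, the barrier in the conductor-like model of acetonitrile is estimated as the one in the gas phase plus 0.9 kcal/mol, plus or minus 0.8 kcal/mol, the farthest that the span runs from its median; no error of a continuum model is in that margin, only the spread of the shift; at 0.8 kcal/mol the margin is over half of the median's 0.9 kcal/mol: the rule says which way the barrier shifts rather than how far. On the present step 17.3 kcal/mol plus 0.9 kcal/mol comes out at 18.2 kcal/mol; the barrier computed in the conductor-like model of acetonitrile is 18.6 kcal/mol, and that leaves 0.4 kcal/mol, inside the margin; had nothing been added, 1.3 kcal/mol would lie between the two. Oxidised sulfur needs a larger basis than def2-SVP. B3LYP-D3(BJ)/def2-SVP puts this step's gas-phase barrier too low: on the same geometries ωB97M-V/def2-TZVP gives 27.4 kcal/mol.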